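`C[CH:6]([NH:7][CH:1](N)C#N)[CH3:3]`

C1 carries four groups as drawn: an amino group, a cyano group, the hydrogen H1 and the nitrogen N7. N7 is a secondary amine nitrogen with one hydrogen of its own, and it links C1 to C6. C6 is the branching carbon of an isopropyl group: it bears one hydrogen, the methyl carbon C3, a second methyl group and N7. The reactant is one open-chain molecule with no ring. The step as drawn is `C[CH:6]([NH:7][CH:1](N)C#N)[CH3:3]>>C/[CH:6]=[NH+:7]/[C-:1](N)C#N.[CH4:3]`.

By its class are meant the steps of two public data sets, computed anew, that share its pattern of bonds formed, broken and changed in order between the same elements.

One molecule goes in and two come out. Read along the chain, C1 and C3 are separated by N7 and C6, and these two carbons are not bonded to each other in the reactant. H1 ends up on C3: the C1-H1 bond breaks and the C3-H1 bond forms. The C6-C3 bond breaks as well, and C3 leaves with its three original hydrogens and H1 as methane. C6-N7 rises to a double bond. The amino group, the cyano group and the second methyl group are drawn unchanged on both sides.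

The other product is new in its C6-N7 double bond. N7 keeps its hydrogen and is drawn with a formal positive charge. C1 now has no hydrogen and is drawn with a formal negative charge, so this product is neutral overall. C6 bears its one hydrogen and the remaining methyl group.

Counted from the minimum at the reactant end of the path: electronic energies, gas phase, geometries from B3LYP-D3(BJ)/def2-SVP throughout.

-0.7 kcal/mol: by so much this step's barrier moves from B3LYP/def2-SVP, 70.1 kcal/mol, to B3LYP-D3(BJ)/def2-SVP, 69.4 kcal/mol.

Over 48 steps of the class, computed alike, that change has a median of -0.2 kcal/mol; its middle eight tenths run from -0.7 kcal/mol to +0.2 kcal/mol: this step lies at the lower edge of that span.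

A small median move, -0.2 kcal/mol: what counts on a next step of this class computed alike is the allowance, 0.5 kcal/mol around the barrier at B3LYP/def2-SVP with the median added: it held in eight of ten or more of these steps.

On this step itself 70.1 kcal/mol with the median added gives 69.9 kcal/mol, 0.5 kcal/mol from the 69.4 kcal/mol at B3LYP-D3(BJ)/def2-SVP: within that allowance; with nothing added the two barriers lie 0.7 kcal/mol apart; this step is one of the 48 steps counted.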